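In `[H]/[N:7]=[C:3](\C)N`, C3 carries a methyl group and an amino group and is double-bonded to N7, which bears one hydrogen. In `C[CH2:5][CH:8]=O`, the aldehyde carbon C8 holds one hydrogen and the carbonyl oxygen, and its neighbour C5 is a methylene carbon with a methyl group on it. The product `C[CH2:5][C@@:3](C)(N)[NH:7][CH:8]=O` has an ethyl group on C3, beside the methyl and amino groups, and N7 carries the formyl group built on C8. Read across the drawings, the ethyl group has moved from C8 to C3, and N7 has become attached to C8: C5-C3 forms, C8-N7 forms, C5-C8 breaks, and C3-N7 drops to a single bond. At the saddle point, the reacting atoms C3, N7, C8 and C5 form a ring of four atoms. This saddle point and the minima on both sides were optimised at B3LYP-D3(BJ)/def2-SVP in the gas phase, and every other level here is a single point on those geometries.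

How high is the barrier at the level of the optimisation? In which direction, and by how much, does each of the other levels shift it? Unless something else is named, an energy here is an electronic energy at B3LYP-D3(BJ)/def2-SVP in the gas phase, and a barrier is counted from the separated molecules.

The level that shares its basis set with the optimisation is taken first. For this saddle point, set against B3LYP-D3(BJ)/def2-SVP, B3LYP/def2-SVP//B3LYP-D3(BJ)/def2-SVP raises the barrier, counted from the separated molecules, by 7.2 kcal/mol, both in electronic energy in the gas phase. The two remaining levels share a basis set of their own, and they are taken one functional after another. The calculation finds that, set against B3LYP-D3(BJ)/def2-SVP, M06-2X/def2-TZVP//B3LYP-D3(BJ)/def2-SVP raises the barrier, counted from the separated molecules, by 5.4 kcal/mol, both in electronic energy in the gas phase. The second functional on that basis set completes the shifts. For this last level, set against B3LYP-D3(BJ)/def2-SVP, ωB97M-V/def2-TZVP//B3LYP-D3(BJ)/def2-SVP raises the barrier, counted from the separated molecules, by 6.1 kcal/mol, both in electronic energy in the gas phase.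

The barriers themselves remain, with the geometry's own level in front and the others in the same order. In the calculation, the barrier in electronic energy above the separated molecules in the gas phase, always with the saddle point and the minima on both sides as optimised at B3LYP-D3(BJ)/def2-SVP, comes to 53.7 kcal/mol at B3LYP-D3(BJ)/def2-SVP, 60.9 kcal/mol at B3LYP/def2-SVP, 59.2 kcal/mol at M06-2X/def2-TZVP and 59.9 kcal/mol at ωB97M-V/def2-TZVP.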